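Around the reacting atoms of `C=C/[CH:1]=[N+:9](/C)[O-:2].C[C:3]1=[CH:4]C1>>C=C[C@H:1]1[N:9](C)[O:2][C@@H:4]2C[C@:3]12C`, the drawing shows a vinyl group and a hydrogen on C1, a methyl group on N9, a methyl group on C3 and a hydrogen on C4. C3 and C4 are the doubly bonded carbons of a three-membered ring, closed by a methylene carbon.

As drawn, from left to right, this step is a 1,3-dipolar cycloaddition of a nitrone to an alkene. The ring that holds the reacting double bond sits under the dipole's middle atom, and the group on that ring's reacting carbon points away from that atom.

What are the two molecules? The one that holds C1 is the nitrone: C1 is doubly bonded to N9, which bears the formal positive charge, and O2 on N9 bears the formal negative charge. The other is methylcyclopropene.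

Which bonds change? C1-C3 forms, and O2-C4 forms. C1-N9 drops to a single bond, and C3-C4 drops to a single bond.

What does the product contain? Its five-membered ring runs through C1, N9, O2, C4 and C3, and it shares C3-C4 with the three-membered ring. N9 and O2 carry no formal charge in the product. C1, C3 and C4 are drawn as stereocentres.

Barriers are heights above the separated molecules; barriers are told in electronic energy, at B3LYP-D3(BJ)/def2-SVP; no structure was relaxed in a solvent model: each such model acts on the gas-phase geometries as they are.

For this step a barrier of 7.6 kcal/mol in the gas phase stands beside one of 10.7 kcal/mol in a conductor-like polarizable continuum model of acetonitrile: a change of +3.1 kcal/mol.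

With 489 steps of this class counted, the shift of the barrier has +3.0 kcal/mol as its median and +1.6 kcal/mol to +4.4 kcal/mol as the span of eight in ten; this step is not one of the counted; it lies within that span.

Where a further step of this class comes in, the class's rule gives that step's barrier in the conductor-like model of acetonitrile as the one in the gas phase plus 3.0 kcal/mol; the margin on that is 1.4 kcal/mol, the span's greatest distance from the median; what the margin covers is the shift's spread among the counted steps, not a model's error.

With this step's own numbers the rule reads 7.6 kcal/mol plus 3.0 kcal/mol, or 10.6 kcal/mol, beside 10.7 kcal/mol computed in the conductor-like model of acetonitrile, a distance of 0.1 kcal/mol, inside the margin; the barrier in the gas phase, left as it is, lies 3.1 kcal/mol from the value computed in the conductor-like model of acetonitrile.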